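Start with what sits on the reacting atoms in the step as drawn: `CC[N+:9]([B-:4](Cl)(Cl)[CH2:3][CH:1]=[CH2:7])=[CH2:2]>>CC[N:9]([B:4](Cl)Cl)[CH2:2][CH2:7][CH:1]=[CH2:3]`. B4 bears two chlorine atoms, a formal minus charge, N9 and the allyl chain through C3. N9 bears an ethyl group and a formal plus charge, and it is double-bonded to C2, a methylene end. What lies along the allyl chain? C3 is a methylene joined to C1, and C1 carries a double bond to C7, a second methylene end. The step drawn here, read from left to right, is a transfer of the allyl group from boron to the imine carbon within the adduct of an allylborane with an imine, over a ring of six, giving an aminoborane. Which bonds change? C7-C2 forms, joining the two methylene ends, and C3-B4 breaks. C1-C3 rises to a double bond, while C7-C1 drops to a single bond and N9-C2 drops to a single bond. At the saddle point, C7, C1, C3, B4, N9 and C2 form a ring of six atoms, in the boat form. What is new in the product `[CH2:3]=[CH:1][CH2:7][CH2:2][N:9](CC)[B:4](Cl)Cl`? C2 now bears C7 as well as N9, C3 is the methylene end of the double bond, B4 bears the two chlorine atoms and N9, and neither B4 nor N9 carries a formal charge.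

Both barriers are electronic energies in the gas phase, counted from the reactant at its lowest located minimum, on geometries from B3LYP-D3(BJ)/def2-SVP. This step's barrier reads 13.8 kcal/mol at B3LYP-D3(BJ)/def2-SVP and 18.4 kcal/mol at ωB97M-V/def2-TZVP, a move by +4.6 kcal/mol. In its class 192 steps are computed alike, median move +3.8 kcal/mol; eight of ten of those steps lie between +2.8 kcal/mol and +4.7 kcal/mol: this step lies inside that span. To estimate the barrier at ωB97M-V/def2-TZVP of a next step computed alike, take its barrier at B3LYP-D3(BJ)/def2-SVP, add the median of the class and keep 1.0 kcal/mol as allowance; eight of ten or more of the counted steps lay inside. By themselves this step's two barriers differ by 4.6 kcal/mol; once the median is added the distance is 0.8 kcal/mol (the sum: 17.6 kcal/mol): within the allowance. The 192 steps counted do not include this step.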